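How much does one group, held a methylene away from the aldehyde carbon, change the barrier when an aldehyde adds across a bromofuran? I start from the drawing. I write the fluoro member with its labels: `Br[c:5]1o[cH:1][cH:2][cH:8]1.FC[CH:3]=[O:9]>>FC[C@H:3]1[C@:5]2(Br)O[C@@H:1]([CH:2]=[CH:8]2)[O:9]1`. I read the furan part next: `Br[c:5]1o[cH:1][cH:2][cH:8]1`. Bromine is bonded to C5. The ring oxygen joins C5 to C1. The two remaining ring atoms are C8, next to C5, and C2, next to C1. The aldehyde part is `FC[CH:3]=[O:9]`, with C3 as its carbonyl carbon and O9 as its oxygen.

Now the bond changes. Two bonds form: C5-C3 and C1-O9. C5-C8 drops to a single bond, C2-C1 drops to a single bond, C8-C2 rises to a double bond, and C3-O9 drops to a single bond. The reacting atoms form a ring of six atoms at the transition state: C5, C8, C2, C1, O9 and C3. The product is `FC[C@@H:3]1[O:9][C@@H:1]2[CH:2]=[CH:8][C@@:5]1(Br)O2`. The old ring oxygen stays bonded to both C5 and C1, and it bridges them in the product. Bromine stays on C5.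

What changes between the members? The bromofuran stays the same in all four. Only the aldehyde varies. I check each one. The 2-furyl member has `[O:9]=[CH:3]Cc1ccco1`, the difluoromethyl member has `[O:9]=[CH:3]CC(F)F`, and the methoxycarbonyloxy member has `COC(=O)OC[CH:3]=[O:9]`. In every member C3 carries a methylene, and the varied group hangs on that methylene. The group stands outside the ring of reacting atoms, one atom removed from C3. I sort the members by the atom bonded to the methylene on the group's side. In the fluoro member that atom is fluorine, and in the methoxycarbonyloxy member it is oxygen. In the 2-furyl and difluoromethyl members it is carbon. That gives me two pairs. Do the pairs part on the barrier, or do they mix?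

Time for energies. What follows is electronic energy at ωB97M-V/def2-TZVP on geometries from B3LYP-D3(BJ)/def2-SVP in the gas phase, with each barrier counted from the separated molecules, wherever nothing else is named. I set one member of each pair side by side, and the barrier in electronic energy above the separated molecules at ωB97M-V/def2-TZVP//B3LYP-D3(BJ)/def2-SVP in the gas phase for the fluoro member, 21.5 kcal/mol, and that for the 2-furyl member, 21.2 kcal/mol, are about the same. The other two go side by side as well, and the barrier in electronic energy above the separated molecules at ωB97M-V/def2-TZVP//B3LYP-D3(BJ)/def2-SVP in the gas phase for the methoxycarbonyloxy member, 20.2 kcal/mol, is lower than that for the difluoromethyl member, 22.7 kcal/mol. The calculation finds a range of 2.5 kcal/mol between the lowest and the highest value of the barrier in electronic energy above the separated molecules at ωB97M-V/def2-TZVP//B3LYP-D3(BJ)/def2-SVP in the gas phase in the series. That is my span.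

Which other quantity changes from member to member? I take one at a time, and the reaction energy comes next. I begin with a reaction energy of -2.1 kcal/mol in electronic energy between the separate, relaxed molecules of the two sides at ωB97M-V/def2-TZVP//B3LYP-D3(BJ)/def2-SVP in the gas phase for the fluoro member. Next comes a reaction energy of -2.9 kcal/mol in electronic energy between the separate, relaxed molecules of the two sides at ωB97M-V/def2-TZVP//B3LYP-D3(BJ)/def2-SVP in the gas phase for the 2-furyl member. Beside it stands a reaction energy of -2.9 kcal/mol in electronic energy between the separate, relaxed molecules of the two sides at ωB97M-V/def2-TZVP//B3LYP-D3(BJ)/def2-SVP in the gas phase for the difluoromethyl member. The remaining entry is a reaction energy of -3.7 kcal/mol in electronic energy between the separate, relaxed molecules of the two sides at ωB97M-V/def2-TZVP//B3LYP-D3(BJ)/def2-SVP in the gas phase for the methoxycarbonyloxy member.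

Now the geometry of the saddle point. How long are the two new bonds there? The optimised structures have 1.90 Å for C5-C3 and 1.98 Å for C1-O9 at the transition state of the fluoro member, and 1.91 Å for C5-C3 and 1.97 Å for C1-O9 at the transition state of the 2-furyl member. The other pair has 1.87 Å for C5-C3 and 2.01 Å for C1-O9 at the transition state of the difluoromethyl member, and 1.91 Å for C5-C3 and 1.99 Å for C1-O9 at the transition state of the methoxycarbonyloxy member.

Lengths are one measure, and I want a second one for the same two bonds. Bond orders are Wiberg bond orders in the IAO basis, at B3LYP-D3(BJ)/def2-SVP. How far has each new bond come? I take the members in turn. C5-C3 has made 60% of its change in bond order at the transition state of the fluoro member, and C1-O9 has made 42% of its change in bond order. C5-C3 has made 60% of its change in bond order at the transition state of the 2-furyl member, and C1-O9 has made 42% of its change in bond order. C5-C3 has made 60% of its change in bond order at the transition state of the methoxycarbonyloxy member, and C1-O9 has made 41% of its change in bond order. C5-C3 has made 62% of its change in bond order at the transition state of the difluoromethyl member, and C1-O9 has made 40% of its change in bond order. That member is like the others: at the transition state of the difluoromethyl member, C5-C3 is further along than C1-O9. One question remains, and it is where the saddle point stands on the path. In the calculation, the transition state is central in all four members.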